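`[H]/N=[C:4](C)/[C:6](C)=[N:7]\[O:1]O`

Start from the ring: at the saddle point the reacting atoms C4, C6, N7 and O1 form a ring of four atoms, in this step: `[H]/N=[C:4](C)/[C:6](C)=[N:7]\[O:1]O>>C[C:6]#[N:7].[H]/N=[C:4](\C)[O:1]O`. Reading the left side, C4 and C6 are joined and each carries a methyl group. C4 also has a double bond to a nitrogen that bears a hydrogen. C6 has a double bond to N7, and N7 holds a chain of two oxygens through O1, with a hydrogen on the terminal oxygen.

Reading the right side, C6 and N7 leave as the nitrile `C[C:6]#[N:7]`, and the oxygen chain now stands on C4 in `[H]/N=[C:4](\C)[O:1]O`. So C4-O1 forms, while C6-C4 and O1-N7 break, all in the same step. C6-N7 is drawn double on the left and triple on the right.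

Note for later: the saddle point and the minima on both sides were optimised at B3LYP-D3(BJ)/def2-SVP, in gas phase. Three other levels come as single points on those geometries: B3LYP/def2-SVP, M06-2X/def2-TZVP and ωB97M-V/def2-TZVP. How high is the climb through this ring? How far does that number differ from level to level? And what does the dispersion term do to it?

Unless something else is named, an energy here is an electronic energy at B3LYP-D3(BJ)/def2-SVP in the gas phase, and a barrier is counted from the minimum at the reactant end of the path.

Shifts before barriers, starting with the dispersion term. At B3LYP-D3(BJ)/def2-SVP, in electronic energy, the D3(BJ) dispersion term moves the barrier, counted from the minimum at the reactant end of the path, by 0.1 kcal/mol, which counts as about the same. Next comes the change of both functional and basis set. Going from B3LYP-D3(BJ)/def2-SVP to M06-2X/def2-TZVP//B3LYP-D3(BJ)/def2-SVP, in electronic energy in the gas phase, raises the barrier, counted from the minimum at the reactant end of the path, by 9.8 kcal/mol. The remaining single-point level gets the same treatment. Going from B3LYP-D3(BJ)/def2-SVP to ωB97M-V/def2-TZVP//B3LYP-D3(BJ)/def2-SVP, in electronic energy in the gas phase, raises the barrier, counted from the minimum at the reactant end of the path, by 7.3 kcal/mol.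

Now the barriers themselves, in the same order. The geometry's own level opens the list with a 50.3 kcal/mol barrier in electronic energy above the minimum at the reactant end of the path at B3LYP-D3(BJ)/def2-SVP in the gas phase. With the dispersion term taken away, the calculation has a 50.4 kcal/mol barrier in electronic energy above the minimum at the reactant end of the path at B3LYP/def2-SVP//B3LYP-D3(BJ)/def2-SVP in the gas phase. The next single point carries a 60.2 kcal/mol barrier in electronic energy above the minimum at the reactant end of the path at M06-2X/def2-TZVP//B3LYP-D3(BJ)/def2-SVP in the gas phase. The remaining one carries a 57.6 kcal/mol barrier in electronic energy above the minimum at the reactant end of the path at ωB97M-V/def2-TZVP//B3LYP-D3(BJ)/def2-SVP in the gas phase.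

Then the other end of the path: what separates the left side of the drawing from the right? The geometry's own level has a reaction energy in electronic energy between the minima at the two ends of the path at B3LYP-D3(BJ)/def2-SVP in the gas phase that comes to -40.8 kcal/mol. Taking the dispersion term away leaves a reaction energy in electronic energy between the minima at the two ends of the path at B3LYP/def2-SVP//B3LYP-D3(BJ)/def2-SVP in the gas phase that comes to -42.4 kcal/mol. The next single point brings a reaction energy in electronic energy between the minima at the two ends of the path at M06-2X/def2-TZVP//B3LYP-D3(BJ)/def2-SVP in the gas phase that comes to -44.2 kcal/mol. The remaining one brings a reaction energy in electronic energy between the minima at the two ends of the path at ωB97M-V/def2-TZVP//B3LYP-D3(BJ)/def2-SVP in the gas phase that comes to -42.5 kcal/mol.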